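What barrier and what transition state does the step `O[CH:7]=[CH2:8].C[CH2:2][C:6](=O)O>>C[CH2:2][CH2:8][CH:7](O)[C:6](=O)O` have? The forecaster could see only the structures, the bonds marked to change, the level, the medium and what was asked; it could see no number of the calculation. Partner A is `C[CH2:2][C:6](=O)O`, which bears C2 and C6, and partner B is `[CH2:8]=[CH:7]O`, which bears C7 and C8. In the acid, C2 bears a methyl group and C6 carries both oxygens of the carboxyl group. In the enol, C7 bears the hydroxyl group and C8 is the methylene end. As drawn, C2-C6 breaks, C2-C8 and C6-C7 form, and C7-C8 drops to a single bond.

The forecaster pictured one concerted event with C2, C6, C7 and C8 in a ring of four atoms at the transition state. It reasoned that four-center exchanges across a double bond were among the hardest thermal steps. The forecaster argued that the orbital phases of the breaking bond and the attacked double bond could not all overlap constructively. The forecaster judged that the cost of breaking C2-C6 would set the barrier more than any gain from forming the new bonds. It mistakenly thought that the carboxyl carbon C6 and the enol carbon C7 would make a polar match; C6 is electrophilic, and the enol's nucleophilic carbon is C8, not C7. The forecaster reasoned that this supposed match would soften the barrier only a little. It also reasoned that C2 would be a poor leaving group. The forecaster concluded that the barrier would lie in the range of forbidden four-center exchanges. The overall reaction was expected to be only mildly exothermic. That should place the transition state near the middle of the path. The breaking bond should be well stretched there and the new C6-C7 bond partly formed.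

Now the geometry. In the calculation the path opens with C2-C6 at 1.51 Å at the reactant end of the path. The optimised saddle point has C2-C6 at 1.86 Å at the transition state. The forecast of 2.15 Å for C2-C6 was 0.29 Å too long.

The path closes with C6-C7 at 1.52 Å at the product end of the path. The saddle point has C6-C7 at 1.67 Å at the transition state. The forecast of 2.10 Å for C6-C7 was 0.43 Å too long.

The remaining new bond appears with C2-C8 at 2.24 Å, against C2-C8 at 1.53 Å at the product end of the path.

The next question is how far each bond has come, and for that bond orders are Wiberg bond orders in the IAO basis and charges are IAO charges, at B3LYP-D3(BJ)/def2-SVP. The saddle point carries a C6-C7 bond order of 0.65 at the transition state and a C2-C6 bond order of 0.57. The other two bonds of the ring show a C2-C8 bond order of 0.26 and a C7-C8 bond order of 1.16. Measured against the two ends of the path, C6-C7 has made 69% of its change in bond order. On the same scale, C2-C6 has made 42% of its change in bond order. For the remaining new bond, C2-C8 has made 26% of its change in bond order. At the transition state, C2-C8 is less advanced than C6-C7, and at the transition state, C2-C6 is less advanced than C6-C7. On average the three forming and breaking bonds stand at 46% of their change in bond order at the transition state. The blind forecast that the transition state would be central holds: the transition state is central.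

Now the energies: energies are given in electronic energy at ωB97M-V/def2-TZVP//B3LYP-D3(BJ)/def2-SVP in the gas phase, unless something else is named, and a barrier is counted from the complex of the two partners. The step as a whole comes with a reaction energy of -14.7 kcal/mol in electronic energy between the minima at the two ends of the path at ωB97M-V/def2-TZVP//B3LYP-D3(BJ)/def2-SVP in the gas phase.

The climb can be split between the two partners. Here the electronic distortion energy of partner A at B3LYP-D3(BJ)/def2-SVP in the gas phase, 70.2 kcal/mol, is larger than that of partner B, 17.2 kcal/mol. The 70.2 kcal/mol of electronic energy to distort partner A, the 17.2 kcal/mol of electronic energy to distort partner B and the electronic interaction energy of -2.3 kcal/mol between them add up to the barrier of 85.1 kcal/mol in electronic energy above the separated molecules at B3LYP-D3(BJ)/def2-SVP in the gas phase.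

For the barrier asked about in the question, the calculation arrives at a 93.1 kcal/mol barrier in electronic energy above the complex of the two partners at ωB97M-V/def2-TZVP//B3LYP-D3(BJ)/def2-SVP in the gas phase. The blind forecast of 72.0 kcal/mol for the barrier in electronic energy above the complex of the two partners at ωB97M-V/def2-TZVP//B3LYP-D3(BJ)/def2-SVP in the gas phase was 21.1 kcal/mol too low.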